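In the step `C[N:4](C)[C:1][CH2:7]C(F)(F)F>>C[N:4](C)/[CH:1]=[CH:7]/C(F)(F)F`, which bonds have to be made and broken, and between which atoms?

The step drawn here, read from left to right, is a 1,2-shift of hydrogen in a singlet carbene.

H7-C1 has to form and H7-C7 has to break. H7 is bonded to C7 on the left of the arrow and to C1 on the right, and these two carbons are bonded to each other on both sides. The reactant `C[N:4](C)[C:1][CH2:7]C(F)(F)F` is the carbene, with C1 as its carbene carbon, drawn bare of hydrogen, and the dimethylamino group stands on C1 through N4. C7 is a methylene carbon bearing the trifluoromethyl group, and C7-C1 is drawn as a single bond. The product `C[N:4](C)/[CH:1]=[CH:7]/C(F)(F)F` is an enamine, in which C7-C1 rises to a double bond. Each of the two alkene carbons carries one hydrogen there, the former H7 on C1 and the remaining hydrogen on C7. The dimethylamino group on C1 and the trifluoromethyl group on C7 stand trans across that double bond as drawn.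

Energies, geometries and harmonic frequencies alike come from B3LYP-D3(BJ)/def2-SVP, gas phase; the class is one in which one molecule becomes another; for both reaction energies the reactant side's energy is taken off the product side's: a difference between the reactant and the product, each at its lowest located minimum. The electronic reaction energy of this step, -36.7 kcal/mol, becomes -35.8 kcal/mol with zero-point energy: the correction amounts to +0.9 kcal/mol. Zero-point energy is what vibrations hold even at absolute zero; as many molecules leave as entered, and what changes is how stiff the vibrations are. Across all classes, over 14,077 computed steps in which one molecule becomes another (none larger than 26 non-hydrogen atoms), the corrections centre on a median of 0.0 kcal/mol, with four in five between -0.9 kcal/mol and +1.8 kcal/mol; a step of an unknown class can go by its electronic reaction energy alone, give or take 1.8 kcal/mol. Counting this class alone, 117 steps give a median correction of +1.6 kcal/mol, four in five between +0.8 kcal/mol and +2.0 kcal/mol; the step told here stands inside that range. On a further step of the class the estimate of the reaction energy with zero-point energy is its electronic reaction energy plus 1.6 kcal/mol, give or take 0.8 kcal/mol, as far as that range reaches from the median; the margins told here describe the correction's spread, not the reaction energy's accuracy. This step by the coarser rule: -36.7 kcal/mol unchanged, against -35.8 kcal/mol from the calculation, a gap of 0.9 kcal/mol, inside that rule's margin of 1.8 kcal/mol. The class's rule on this step: -36.7 kcal/mol plus 1.6 kcal/mol gives -35.1 kcal/mol, 0.7 kcal/mol from the computed -35.8 kcal/mol, inside the class's margin of 0.8 kcal/mol; of the two the class's rule lands nearer.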